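`C1CO[B:6]([CH2:4][CH:7]=[CH2:5])O1.C[CH:1]=[O:9]`

C5-C1, B6-O9 and C4-B6 are the bonds at stake in this reaction: `C1CO[B:6]([CH2:4][CH:7]=[CH2:5])O1.C[CH:1]=[O:9]>>C[C@@H:1]([CH2:5][CH:7]=[CH2:4])[O:9][B:6]1OCCO1`.

The step drawn here, read from left to right, is an allylboration of an aldehyde.

What are the two molecules? The boron compound `[CH2:5]=[CH:7][CH2:4][B:6]1OCCO1` has B6 in a five-membered ring with two oxygens and two methylene carbons. Besides those two ring oxygens, B6 bears C4, the methylene carbon of an allyl chain. C4 is joined to C7, which bears one hydrogen and is double-bonded to the terminal methylene carbon C5. The partner `C[CH:1]=[O:9]` is acetaldehyde: its carbonyl carbon C1 bears a methyl group and a hydrogen and is double-bonded to O9.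

Which bonds form, and which breaks? Two bonds form. C5-C1 joins the terminal alkene carbon of the allyl chain to the carbonyl carbon, and B6-O9 joins boron to the carbonyl oxygen. One bond breaks: C4-B6, which attaches the allyl chain to boron.

What becomes of the double bonds? O9-C1 drops to a single bond. C5-C7 drops to a single bond as well, and C7-C4 rises to a double bond.

How are the reacting atoms joined at the saddle point? There C1, C5, C7, C4, B6 and O9 form a ring of six atoms, with the shape of a boat.

What is new in the product `[CH2:4]=[CH:7][CH2:5][C@H:1](C)[O:9][B:6]1OCCO1`? C1 now bears methyl, hydrogen, O9 and C5, and is drawn as a stereocentre with a defined configuration. The allyl chain is attached through C5 and ends in the methylene carbon C4. B6 keeps its five-membered ring and now bears O9.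

Geometries from B3LYP-D3(BJ)/def2-SVP; on them electronic energies in the gas phase, barriers from the separated molecules.

At B3LYP-D3(BJ)/def2-SVP this step's barrier is 5.7 kcal/mol, at B3LYP-D3(BJ)/def2-TZVP 11.7 kcal/mol: a move by +6.0 kcal/mol.

Over 70 steps of the class, computed alike, that change has a median of +6.8 kcal/mol; its middle eight tenths run from +5.6 kcal/mol to +8.1 kcal/mol: this step lies inside that span.

In eight of ten or more of these steps the class's median, added to the barrier at B3LYP-D3(BJ)/def2-SVP, gave the barrier at B3LYP-D3(BJ)/def2-TZVP to within 1.3 kcal/mol: on a next step of the class computed alike allow for that much.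

For this step the sum is 12.5 kcal/mol and the barrier at B3LYP-D3(BJ)/def2-TZVP 11.7 kcal/mol: 0.8 kcal/mol apart, within the allowance; taken as it is, the barrier at B3LYP-D3(BJ)/def2-SVP misses that at B3LYP-D3(BJ)/def2-TZVP by 6.0 kcal/mol; this step is one of the 70 steps counted.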